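`CC(C)[C:5]([CH-:3][N+:6]#[C:9]C)=[C:1](C)[CH3:10]>>CC(C)/[C:5](=[CH:3]/[N:6]=[CH:9]/C)[C:1](C)=[CH2:10]`

`C[C:9]#[N+:6][CH-:3][C:5](Oc1ccccc1)=[C:1](C)[CH3:10]>>C/[CH:9]=[N:6]/[CH:3]=[C:5](/Oc1ccccc1)[C:1](C)=[CH2:10]`

As drawn, from left to right, either reaction is a [1,6] shift of hydrogen from a methyl group, cis to the dipole on the far carbon of the vinyl group, to the nitrile carbon of a C-vinyl nitrile ylide, giving a 2-azatriene.

Both reactions share one reacting frame. In each ylide, a methyl group sits on the nitrile carbon C9, which is joined to N6. N6 bears the formal positive charge, and C3, the next atom along the chain, bears the formal negative charge and one hydrogen. C3 is bonded to C5, and C5 is doubly bonded to C1. C1 carries two methyl groups, and the carbon of one of them, C10, holds the migrating hydrogen H10.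

In the isopropyl member and the phenoxy member alike, H10-C9 forms and H10-C10 breaks. C10-C1 rises to a double bond, C5-C3 rises to a double bond, and C1-C5 drops to a single bond. The link between C9 and N6, drawn triple in the ylide, is drawn double in the product, and the formal charges are gone.

The one group that is changed sits on C5. The isopropyl member has an isopropyl group there, attached through its central carbon; the phenoxy member has a phenoxy group, attached through oxygen. C5 is the shared end of C1-C5 and C5-C3, and it stands two bonds from C10 and three from C9.

Each product is an azatriene with a terminal methylene at C10, and it keeps its isopropyl or phenoxy group on C5.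

The geometries come from B3LYP-D3(BJ)/def2-SVP for both kinds of energy, the harmonic frequencies from the same level; the zero of both barriers is the reactant at its lowest located minimum; a gap is called only where it is larger than 1.0 kcal/mol; the level and the medium stay the same throughout: B3LYP-D3(BJ)/def2-SVP, in the gas phase; 298.15 K and 1 atm, ideal gas, are the conditions of the free energies.

The isopropyl member comes to a barrier of 10.2 kcal/mol in electronic energy, the phenoxy member to one of 13.4 kcal/mol; the isopropyl member's is the lower by 3.2 kcal/mol.

In free energy the barrier is 9.5 kcal/mol for the isopropyl member and 13.4 kcal/mol for the phenoxy member; the gap is 3.9 kcal/mol, and the lower barrier is the isopropyl member's.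

The isopropyl member's barrier moves by -0.7 kcal/mol from electronic energy to free energy, the phenoxy member's by 0.0 kcal/mol; taken as the phenoxy member's barrier less the isopropyl member's, the gap is +3.2 kcal/mol in electronic energy and +3.9 kcal/mol in free energy, a move of 0.7 kcal/mol.

Taking the counted pairs of the class together, 162 pairs of 148 reactions, by size, the median move is 0.7 kcal/mol for a barrier and 0.4 kcal/mol for a gap, and eight gaps of ten move by 0.8 kcal/mol or less; of the 55 pairs whose gap is called in electronic energy, the order in free energy is the same in 45, the reverse in none and too close to call in 10; the class's count takes in this pair too.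

Should a further pair of this class come up, the gap in free energy is usually found within 0.8 kcal/mol of the gap in electronic energy; a single barrier moves further, though by less than twice as much: 0.7 kcal/mol in the median against 0.4 kcal/mol; the 0.8 kcal/mol comes from the spread of the gaps' moves and says nothing of the error of the harmonic treatment.

Here the gap moves by 0.7 kcal/mol, which is within the allowance of 0.8 kcal/mol; the order of the two holds, with the isopropyl member the lower in electronic energy as in free energy.

How often such an estimate holds was counted on some computed cases of the class; for further cases it may hold less often.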